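Read from left to right, the drawing is `CO[C:2](=[O:4])[CH-:6][N+:3]#[C:9]C[Si](C)(C)C>>CO[c:2]1[o:4][c:9](C[Si](C)(C)C)[n:3][cH:6]1`. As drawn, from left to right, this step is a ring closure of a C-acyl nitrile ylide to an oxazole. On the left stands one open-chain molecule with two formal charges: the negative charge is on C6, which bears one hydrogen, and the positive charge is on N3, which is joined to C9 by a triple bond. A methyl ester group sits next to the negative carbon; C2 is its carbonyl carbon, O4 its carbonyl oxygen, and its methoxy group stands on C2. At the other reacting end, C9 carries a trimethylsilylmethyl group. On the right stands one neutral molecule, an oxazole with five ring atoms and no formal charges. The new bond is C9-O4, which joins the carbonyl oxygen to the carbon at the end of the triple bond and closes the ring. The ring runs C2, O4, C9, N3, C6. No bond breaks in the drawing; the other differences between the two sides are differences of drawn bond order. C2-O4 drops to a single bond. C6-C2 rises to a double bond. C9-N3, triple on the left, is drawn as a double bond in a Kekulé form of the ring on the right. Energies, geometries and harmonic frequencies alike come from B3LYP-D3(BJ)/def2-SVP, gas phase; the two reaction energies told here are taken between the reactant and the product, each at its lowest located minimum, as the product side's energy less the reactant side's; throughout this class one molecule becomes another. This step has an electronic reaction energy of -15.3 kcal/mol; with zero-point energy it stands at -13.7 kcal/mol: a correction of +1.6 kcal/mol. Zero-point energy is what vibrations hold even at absolute zero, and the correction is its change from the reactant side to the product side; no molecule is gained or lost here, so the correction reflects stiffer or softer vibrations, not more or fewer of them. Across all classes, over 17,607 computed steps in which one molecule becomes another (none larger than 26 non-hydrogen atoms), the corrections have their median at 0.0 kcal/mol; -0.9 kcal/mol to +1.9 kcal/mol holds four in five; for a step whose class is not counted, that gives the rule by the count of molecules: the electronic reaction energy as it stands, margin 1.9 kcal/mol. Taken by itself, this class has 54 counted steps with a median correction of +2.2 kcal/mol, and +1.8 kcal/mol to +2.5 kcal/mol holds four in five; the step told here stands under that range. For a further step of the class: add 2.2 kcal/mol to its electronic reaction energy to obtain the one with zero-point energy; margin 0.4 kcal/mol, and at least four in five of the counted corrections lie that near the median; the margins told here describe the correction's spread, not the reaction energy's accuracy. On this step the rule by the count of molecules adds nothing: -15.3 kcal/mol against -13.7 kcal/mol computed, 1.6 kcal/mol apart, inside the count's margin of 1.9 kcal/mol. With the class known, -15.3 kcal/mol plus 2.2 kcal/mol comes to -13.1 kcal/mol, which leaves 0.6 kcal/mol to the computed -13.7 kcal/mol, outside the class's margin of 0.4 kcal/mol; on this step the class's rule is the closer of the two. On the same geometries the more reliable ωB97M-V/def2-TZVP gives this step an electronic reaction energy of -24.0 kcal/mol.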